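The starting ring, `CO[C:6](=O)[C@@:9]1(C)[CH:3]=[CH:4][C:1](c2ccc(Br)cc2)=[CH:8]1`, is a five-membered ring of carbon atoms with two double bonds. C9 carries the methyl group and the ester group, whose carbonyl carbon is C6. Beside C9 stand C3 and C8, each bearing a hydrogen. C3 is double-bonded to C4, and C8 is double-bonded to C1. C1 carries the para-bromophenyl group, so C8 stands directly next to the aryl-bearing carbon, while C4 lies between C3 and that carbon.

Where can the ester group go? In both paths C6-C9 breaks, and C6 moves to a ring neighbour of C9. The shift to the remote carbon is drawn `CO[C:6](=O)[C@@:9]1(C)[CH:3]=[CH:4][C:1](c2ccc(Br)cc2)=[CH:8]1>>CO[C:6](=O)[C@@H:3]1[C:9](C)=[CH:8][C:1](c2ccc(Br)cc2)=[CH:4]1`. Here C6-C3 forms, C9-C8 rises to a double bond, and C4-C1 rises to a double bond, while C3-C4 drops to a single bond and C1-C8 drops to a single bond. The shift towards the group is drawn `CO[C:6](=O)[C@@:9]1(C)[CH:3]=[CH:4][C:1](c2ccc(Br)cc2)=[CH:8]1>>CO[C:6](=O)[C@H:8]1[C:9](C)=[CH:3][CH:4]=[C:1]1c1ccc(Br)cc1`. Here C6-C8 forms beside the aryl-bearing carbon, C9-C3 rises to a double bond, and C1-C4 rises to a double bond, while C8-C1 drops to a single bond and C4-C3 drops to a single bond.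

What would the structures alone suggest? The forecaster pictured the five ring carbons as a delocalized pentadienyl fragment with the two bridged carbons at its ends. It reasoned that density in such a fragment would sit on the ends and on the middle carbon. The middle carbon would be C1 in the shift to the remote carbon, so the aryl ring should spread that density into its own pi system. In the shift towards the group the aryl ring would sit at a position of low coefficient and would do little. The forecaster expected that the ester group would stand close against the aryl ring in the bridging geometry of that shift. The forecaster expected that the shift to the remote carbon would have the lower barrier, and it guessed a size for the gap between the two.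

The barriers come next. Unless something else is named, an energy here is an electronic energy at ωB97M-V/def2-TZVP on geometries from B3LYP-D3(BJ)/def2-SVP in the gas phase, and a barrier is counted from the reactant at its lowest located minimum. The blind forecast that the shift to the remote carbon path would have the lower barrier does not hold: the barrier in electronic energy above the reactant at its lowest located minimum at ωB97M-V/def2-TZVP//B3LYP-D3(BJ)/def2-SVP in the gas phase on the shift towards the group path, 29.6 kcal/mol, is lower than that on the shift to the remote carbon path, 30.9 kcal/mol. As to the size of the gap, the blind forecast of 2.5 kcal/mol for the gap by which the shift to the remote carbon path would lie below the other, both barriers taken in electronic energy above the reactant at its lowest located minimum at ωB97M-V/def2-TZVP//B3LYP-D3(BJ)/def2-SVP in the gas phase, came out 3.8 kcal/mol too large.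

What do the two saddle points look like? Charges are IAO charges and bond orders are Wiberg bond orders in the IAO basis, at B3LYP-D3(BJ)/def2-SVP. How far has the new bond come at each of them? C6-C3 has covered 44% of the way to its product bond order at the transition state of the shift to the remote carbon path, and C6-C8 has covered 46% of the way to its product bond order at the transition state of the shift towards the group path. The transition state is central in both paths. The two paths are about the same in the share of its change in bond order that C6-C9 has made, the charge on C6 and the charge on C9, all at the transition state. The receiving carbon shows a charge of -0.15 e on C3 at the transition state of the shift to the remote carbon path, and its counterpart shows a charge of -0.15 e on C8 at the transition state of the shift towards the group path.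

Where do the two paths stand in the end? The shift towards the group path is favoured over the shift to the remote carbon path, of the paths computed, and the barrier in electronic energy above the reactant at its lowest located minimum at ωB97M-V/def2-TZVP//B3LYP-D3(BJ)/def2-SVP in the gas phase of the shift towards the group path lies 1.3 kcal/mol below that of the shift to the remote carbon path.

What of the two products? The reaction energy in electronic energy between the separate, relaxed molecules of the two sides at ωB97M-V/def2-TZVP//B3LYP-D3(BJ)/def2-SVP in the gas phase on the shift to the remote carbon path, -3.2 kcal/mol, is higher than that on the shift towards the group path, -4.6 kcal/mol.

One final look goes to the level that supplied the geometries, where the barrier in electronic energy above the reactant at its lowest located minimum at B3LYP-D3(BJ)/def2-SVP in the gas phase on the shift to the remote carbon path, 28.3 kcal/mol, is higher than that on the shift towards the group path, 26.8 kcal/mol.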